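A: Faced with `C1CC(CCC1)Nc1ccc(C(/[CH:5]=[CH:6]/c2c(cccc2)C#N)=O)cn1.C1[CH:8]=[CH:7][CH:2]=[CH:4]1>>c1c(c(C#N)ccc1)[C@@H:6]1[C@H:5]([C@H:8]2C[C@@H:4]1[CH:2]=[CH:7]2)C(=O)c1ccc(NC2CCCCC2)nc1`, the forecaster reasoned that the ketone on C5 should polarize the alkene and make C6 the main electrophilic site.

B: What kind of step is this?

A: As drawn, the step is a Diels-Alder reaction.

B: What did the forecaster have to go on?

A: The forecaster saw the drawings, the changing bonds, the method and what was asked, but no number.

B: What did that polarization mean for the new bonds?

A: The forecaster expected C4 to bond to C6 ahead of the C5-C8 closure. It reasoned that negative charge could then spread from C5 into the carbonyl.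

B: Did anything pull the other way?

A: The forecaster thought the amino group on the pyridine ring would push electron density toward the ketone and weaken its pull. It reasoned that the cyano-substituted ring on C6 should activate the alkene but polarize it in the opposite sense.

B: Where did that leave the two lengths?

A: The forecaster concluded that the asymmetry should be moderate, with C6-C4 the shorter bond and C5-C8 the longer one at the transition state.

B: And the barrier?

A: The forecaster expected the aryl group on C6 to cost conjugation and the donor-weakened ketone to raise the barrier. It thought the cyano group would help, and it expected the large pi surfaces to gain dispersion attraction in the compact transition state. It reasoned that an electronic energy with no entropy or zero-point contribution should stay low.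

B: Now the calculation. How large is the barrier?

A: The measure is gas-phase electronic energy, from the separate molecules. The neural network potential OrbMol v2 yielded the structures and energies. The potential mimics ωB97M-V with def2-TZVPD. A small network taught on similar steps at the potential's target DFT level corrected both geometries and energies. The step comes out with a 15.0 kcal/mol barrier. The blind forecast of 11.0 kcal/mol for the barrier lay 4.0 kcal/mol too low. One initial conformer stands behind the barrier.

B: And the overall energy?

A: The step carries an energy change of -28.9 kcal/mol, between the separate, relaxed molecules of the two sides.

B: Which bonds differ between the drawn structures?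

A: As drawn, C6-C4 and C5-C8 form. C6-C5, C4-C2 and C7-C8 drop to single bonds, and C2-C7 becomes double. Charges and Wiberg bond orders were taken from GFN2-xTB.

B: What are those bond orders at the transition state?

A: The new bonds show a C6-C4 bond order of 0.31 in the transition structure and a C5-C8 bond order of 0.33. The substrate's alkene carries a C6-C5 bond order of 1.43. The cyclopentadiene ring carries a C4-C2 bond order of 1.47, a C2-C7 bond order of 1.40 and a C7-C8 bond order of 1.46.

B: And the lengths of the finished bonds?

A: The calculation shows C6-C4 at 1.57 Å at the end of the path and C5-C8 measuring 1.56 Å at the product end of the path.

B: Then the saddle point. What about C6-C4?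

A: The computed structure has C6-C4 measuring 2.22 Å at the transition state. The guess of 2.13 Å for C6-C4 was 0.09 Å too short.

B: And C5-C8?

A: C6-C4 in the transition state, 2.22 Å, is longer than C5-C8, 2.17 Å. The blind forecast of 2.33 Å for C5-C8 at the saddle ended up 0.16 Å too long. The carbonyl group on the alkene lies away from the diene (exo), and the other approach is not told here.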